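The problem as it is set: the reaction is `C[C:6](=O)[C:5](C)(C)[CH:8]=[C:9]=N>>[H]/N=[C:9](/[C:6](C)=O)[CH:8]=[C:5](C)C`, in which one molecule rearranges into one molecule. How high is the barrier, and what is the reaction energy? The convention for the answer is this: barriers are counted from the reactant as the data set optimised it on its own; unless something else is named they are given in electronic energy, in the gas phase, at B3LYP-D3/TZVP. The energies are the RGD1 data set's own, at B3LYP-D3/TZVP; the set assigned the saddle point to this reaction with a trained classifier and reports no path followed from it at a DFT level; bond orders and charges are ours, at B3LYP-D3(BJ)/def2-SVP on the data set's geometries. The data set lists this step in the opposite direction: the side told here as the reactant is the one that it lists as the product, and the barrier told here is counted from the data set's own energies of the saddle point and of that side.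

What has to be known at the outset of the solution? Which bonds differ between the two drawn structures. In the reactant `C[C:6](=O)[C:5](C)(C)[CH:8]=[C:9]=N` the acetyl carbon C6 is bonded to C5, a carbon that also carries two methyl groups and C8. C8 bears one hydrogen and is drawn with a double bond to C9, and C9 is drawn with a double bond to nitrogen. In the product `[H]/N=[C:9](/[C:6](C)=O)[CH:8]=[C:5](C)C` the acetyl carbon sits on C9 and the two methyl groups sit on an alkene carbon. So C6-C5 breaks and C6-C9 forms. C9-C8 drops to a single bond, and C5-C8 rises to a double bond. The acetyl group has changed its place from one terminus of a three-carbon unit to the other, and the reacting atoms C6, C5, C8 and C9 form a ring of four atoms at the transition state.

What would one say about that ring without a calculation? The forecaster reasoned that C9 is an electrophilic carbon that should draw the acetyl carbon toward itself. It reasoned that the carbonyl oxygen could lend a lone pair across the four-membered arrangement, which should ease the shift. The forecaster thought that the two methyl groups on C5 push C6 away and that they should stabilise the developing alkene. It therefore expected C6 to stand nearer to C9 than to C5, with the breaking bond stretched only moderately. The forecaster judged that such a shift would remain costly even with these helps.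

Where does the acetyl carbon stand at the saddle point? The calculation gives C6-C5 at 2.11 Å and C6-C9 at 2.04 Å at the transition state. On the breaking bond: the forecast of 2.20 Å for C6-C5 is 0.09 Å longer than the calculated value and counts as a hit. On the forming bond: the forecast of 2.05 Å for C6-C9 is 0.01 Å longer than the calculated value and counts as a hit.

A distance alone does not tell how much bonding remains, and a second quantity has to be defined for that: bond orders are Wiberg bond orders in the IAO basis and charges are IAO charges, at B3LYP-D3(BJ)/def2-SVP on the data set's geometries. The calculation gives a bond order of 0.35 for C6-C5 at the transition state and a bond order of 0.34 for C6-C9. What do these mean as shares of each bond's whole change? Here C6-C5 has made 63% of its change in bond order, and C6-C9 has made 36% of its change in bond order. On the pair of them: at the transition state, C6-C5 is further along than C6-C9. For the place of the saddle point between the two sides, the two forming and breaking bonds have made 50% of their change in bond order on average at the transition state, and this is a central transition state.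

What of the three-carbon unit over which the acetyl group is held? The calculation gives a bond order of 1.26 for C9-C8 at the transition state and a bond order of 1.21 for C5-C8. Is charge separated between the migrating carbon and the two termini? The calculation puts a charge of 0.37 e on C6, a charge of 0.12 e on C9 and a charge of -0.04 e on C5.

Now the question that was asked: how high is the climb? The calculation gives a barrier of 67.4 kcal/mol in electronic energy at B3LYP-D3/TZVP in the gas phase (above the reactant as the data set optimised it on its own). On the barrier height: the blind forecast of 35.0 kcal/mol for the barrier in electronic energy at B3LYP-D3/TZVP in the gas phase (above the reactant as the data set optimised it on its own) lies 32.4 kcal/mol under the calculated value.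

What remains is the balance between the two sides. The calculation gives a reaction energy in electronic energy at B3LYP-D3/TZVP in the gas phase (between the molecules of the two sides, each as the data set optimised it on its own) that comes to -7.8 kcal/mol. For the way back it gives a reverse barrier in electronic energy at B3LYP-D3/TZVP in the gas phase (above the product as the data set optimised it on its own) that comes to 75.2 kcal/mol.

The answer: a barrier of 67.4 kcal/mol in electronic energy at B3LYP-D3/TZVP in the gas phase (above the reactant as the data set optimised it on its own); a reaction energy of -7.8 kcal/mol in electronic energy at B3LYP-D3/TZVP in the gas phase (between the molecules of the two sides, each as the data set optimised it on its own).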